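What does "the barrier" mean when one saddle point can be quoted as several different numbers?

Let us start with the bonds that have to be made and broken, and read them off the reaction as drawn: `C[Si:6]Cl.Brc1ccc([SiH3:4])cc1>>C[Si@H:6](Cl)[SiH2:4]c1ccc(Br)cc1`. Si6-Si4 forms, Si6-H4 forms, and Si4-H4 breaks. On the left, Si6 carries a methyl group and a chlorine atom. On the right, Si6 has four neighbours: those two, plus Si4 and the former H4, while Si4 keeps the bromine-bearing benzene ring. As drawn, from left to right, this step is an insertion of a silylene into the Si-H bond of a hydrosilane. The silylene in this step bears a chlorine atom on its silicon.

Two questions are open at this point. How high is the saddle point above the complex of the two partners? And how does that height change as we pass from one kind of energy to another at the very same saddle point?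

We need a starting number and a convention to read it by: unless something else is named, barriers are counted from the complex of the two partners and given in electronic energy, in the gas phase, at ωB97M-V/def2-TZVP//B3LYP-D3(BJ)/def2-SVP. For the bare electronic energy, the calculation finds a 6.6 kcal/mol barrier in electronic energy above the complex of the two partners at ωB97M-V/def2-TZVP//B3LYP-D3(BJ)/def2-SVP in the gas phase.

Now let us walk through the kinds of energy one at a time, keeping the same saddle point and the same complex. Zero-point energy comes in next, and the step shows a 6.7 kcal/mol barrier in electronic energy with zero-point energy above the complex of the two partners at ωB97M-V/def2-TZVP//B3LYP-D3(BJ)/def2-SVP in the gas phase. Seen as a shift, going from electronic energy to electronic energy with zero-point energy at B3LYP-D3(BJ)/def2-SVP in the gas phase moves the barrier, counted from the complex of the two partners, by 0.1 kcal/mol: the two values count as about the same.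

Enthalpy is the next kind, where the step carries a 5.7 kcal/mol barrier in enthalpy above the complex of the two partners at ωB97M-V/def2-TZVP//B3LYP-D3(BJ)/def2-SVP in the gas phase. In shift form, going from electronic energy to enthalpy at B3LYP-D3(BJ)/def2-SVP in the gas phase moves the barrier, counted from the complex of the two partners, by 0.9 kcal/mol: the two values count as about the same.

Free energy comes after that, and the harmonic treatment gives the step a 9.7 kcal/mol barrier in free energy (harmonic, 1 atm) above the complex of the two partners at ωB97M-V/def2-TZVP//B3LYP-D3(BJ)/def2-SVP in the gas phase. Counted as a shift, going from electronic energy to free energy (harmonic, 1 atm) at B3LYP-D3(BJ)/def2-SVP in the gas phase raises the barrier, counted from the complex of the two partners, by 3.1 kcal/mol. The standard state is a choice of its own. Switching it, the step has a 9.7 kcal/mol barrier in free energy (harmonic, 1 M) above the complex of the two partners at ωB97M-V/def2-TZVP//B3LYP-D3(BJ)/def2-SVP in the gas phase.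

The low modes are a further choice. The treatment after Grimme gives each vibration an entropy between that of a harmonic oscillator and that of a free rotor, closer to the rotor the softer the vibration, while zero-point energy and enthalpy stay harmonic. With the low modes treated that way, the step carries an 8.4 kcal/mol barrier in free energy (low modes after Grimme, 1 atm) above the complex of the two partners at ωB97M-V/def2-TZVP//B3LYP-D3(BJ)/def2-SVP in the gas phase. As a shift, going from electronic energy to free energy (low modes after Grimme, 1 atm) at B3LYP-D3(BJ)/def2-SVP in the gas phase raises the barrier, counted from the complex of the two partners, by 1.8 kcal/mol. Switching the standard state again gives an 8.4 kcal/mol barrier in free energy (low modes after Grimme, 1 M) above the complex of the two partners at ωB97M-V/def2-TZVP//B3LYP-D3(BJ)/def2-SVP in the gas phase.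

One question remains: where does the step lead? The product has Si6 bonded to both Si4 and the former H4.

The step has a -40.9 kcal/mol reaction energy in electronic energy between the minima at the two ends of the path at B3LYP-D3(BJ)/def2-SVP in the gas phase.

The path shows a -39.8 kcal/mol reaction energy in electronic energy between the minima at the two ends of the path at ωB97M-V/def2-TZVP//B3LYP-D3(BJ)/def2-SVP in the gas phase.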